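In `COc1cccc([C:1]2=[CH:2][CH2:3][CH:5]=[CH:7][CH2:11]2)c1>>COc1cccc(-[c:1]2[cH:2][cH:3][cH:5][cH:7][cH:11]2)c1.[H][H]`, the bond to make is H3-H11 and the bonds to break are H3-C3 and C11-H11. The step drawn here, read from left to right, is a loss of dihydrogen from a cyclohexa-1,4-diene to an arene.

The starting material, `COc1cccc([C:1]2=[CH:2][CH2:3][CH:5]=[CH:7][CH2:11]2)c1`, is a six-membered carbon ring with two drawn double bonds, C2-C1 and C7-C5. Between these stand two methylene carbons, C3 and C11, and they are the atoms that give up hydrogen. C3 is bonded to C2 and C5; C11 is bonded to C1 and C7. Each of the two carbons carries two hydrogens, and one on each is lost: H3 on C3, H11 on C11. C3 and C11 are not bonded to each other. Two ring atoms separate them along each side of the ring, C2 and C1 along one side, C5 and C7 along the other, so H3 and H11 stand on opposite ring positions.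

C2, C5 and C7 each carry one hydrogen. C1 carries none; it bears the aryl group, a benzene ring with a methoxy group meta to the link. C1 is a direct neighbour of C11 and is separated from C3 by C2 alone. The methoxy group stands outside the six ring atoms that react, and the link between C1 and the aryl ring is drawn single on both sides of the arrow.

All six bonds of the reacting ring change as well. C3-C2, C3-C5, C1-C11 and C11-C7, drawn single in the diene, gain double-bond character, while C2-C1 and C7-C5, drawn double, give up double-bond character.

What is new in `COc1cccc(-[c:1]2[cH:2][cH:3][cH:5][cH:7][cH:11]2)c1` is a second benzene ring, built from C1, C2, C3, C5, C7 and C11, with C3 and C11 now bearing one hydrogen each; H3 and H11 leave as `[H][H]`, a free molecule of dihydrogen.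

In this class one molecule passes through the saddle point; level, geometries and harmonic frequencies: B3LYP-D3(BJ)/def2-SVP; an ideal gas, 298.15 K, 1 atm; barriers count from the reactant at its lowest located minimum. Added here are the changes in zero-point energy and thermal enthalpy and the entropy term, which is minus the temperature times the change in entropy. A correction of -3.9 kcal/mol leads from 46.2 kcal/mol in electronic energy to 42.3 kcal/mol in free energy. Over 74 counted reactions of the class: a median of -4.0 kcal/mol, -4.3 kcal/mol to -3.5 kcal/mol for four in five; here it lies inside that range. What to try on a further reaction of the class: take off 4.0 kcal/mol, allow a margin of 0.5 kcal/mol; at least four cases in five stayed inside that. Here: 42.2 kcal/mol with the median correction, 42.3 kcal/mol by the calculation: 0.1 kcal/mol apart, inside the margin.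

How often such an estimate holds was counted on some computed cases of the class; for further cases it may hold less often.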